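The reaction as drawn is `c1cccc(c1)CC/[CH:1]=[CH:4]/C(=O)c1c(cccc1C)C.[CH:7]1C[CH:6]=[CH:5][CH:9]=1.C(F)(F)(F)c1cc(cc(c1)NC(=S)Nc1cc(cc(c1)C(F)(F)F)C(F)(F)F)C(F)(F)F>>c1(cccc(C)c1C([C@H:4]1[C@H:7]2C[C@@H:6]([C@@H:1]1CCc1ccccc1)[CH:5]=[CH:9]2)=O)C.FC(F)(c1cc(C(F)(F)F)cc(c1)NC(=S)Nc1cc(cc(C(F)(F)F)c1)C(F)(F)F)F`. In the substrate, C4 and C1 are the two alkene carbons. C4 carries the carbonyl group, whose other side bears a ring with two methyl groups, and C1 carries a chain that ends in a phenyl ring. In the cyclopentadiene, a methylene carbon joins C6 and C7, and C5-C9 lies between the double bonds C6-C5 and C9-C7. In the product, C1-C6 and C4-C7 are new bonds, C4-C1, C6-C5 and C9-C7 have dropped to single bonds, and C5-C9 has risen to a double bond. The diaryl thiourea is the same on both sides.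

The reaction is a Diels-Alder reaction of an unsaturated carbonyl compound with a thiourea beside it.

What might somebody reason from these drawings? The forecaster saw the structures, the bonds that change, the method and what was asked, and no number. The forecaster expected the diaryl thiourea to bind the carbonyl oxygen and to draw electron density from the alkene. It reasoned that C1, the carbon beta to the carbonyl, would be the main electrophilic site. The forecaster concluded that C1-C6 should be clearly shorter than C4-C7 in the transition state. It expected the chain on C1 to moderate that imbalance slightly.

What barrier should such a step have? The forecaster thought cyclopentadiene a very reactive diene. It expected the substituent on C1 to raise the barrier, and it expected the thiourea to lower it by a similar amount. It reasoned that counting from partners already associated should make the barrier somewhat higher than one counted from separated species.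

How high is the barrier in the calculation? Behind the geometries and energies stands a neural network potential, OrbMol v2. The potential stands in for ωB97M-V/def2-TZVPD. Geometries and energies both carry a correction from a small network trained on similar steps at the potential's target DFT level. The scale is gas-phase electronic energy, from the path's first minimum; at the reactant end the molecules lie together as one complex. The calculation yields an activation barrier of 16.1 kcal/mol. The blind forecast of 15.0 kcal/mol for the barrier turned out 1.1 kcal/mol too low. Only one starting conformer and arrangement of the partners was followed.

What is the energy balance of the step? It comes to a -22.3 kcal/mol reaction energy from one end of the path to the other, where the products stay together as one complex.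

How far have the bonds changed at the saddle point? The bond orders are Wiberg's, computed with GFN2-xTB. The two bonds that form show a C1-C6 bond order of 0.41 at the transition state and a C4-C7 bond order of 0.18. The alkene bond of the substrate shows a C4-C1 bond order of 1.41. The ring of the cyclopentadiene shows a C6-C5 bond order of 1.41, a C5-C9 bond order of 1.38 and a C9-C7 bond order of 1.54.

And the distances? The finished bonds of the product give the yardstick, with C1-C6 of length 1.56 Å at the path's product end and a C4-C7 distance of 1.58 Å at the product end of the path. The transition state has C1-C6 measuring 2.04 Å. The forecast of 2.10 Å for C1-C6 ended up 0.06 Å too long. The other forming bond shows a C4-C7 length of 2.47 Å in the transition state. The guess of 2.65 Å for C4-C7 was 0.18 Å too long. Not drawn is a hydrogen bond at all three points, from a hydrogen on nitrogen of the diaryl thiourea to a carbonyl oxygen. Not drawn is a hydrogen bond at all three points, from another hydrogen on nitrogen of the diaryl thiourea to a carbonyl oxygen. The carbonyl group on the alkene lies away from the diene (exo), and the other approach is not told here.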